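`C1CC([C@@H:2]2[O:5][O:1][O:9][CH2:6]2)C1`

A cyclobutyl group and one hydrogen sit on C2, two hydrogens sit on C6, and the three oxygen atoms O5, O1 and O9 bridge these two carbons in the ring on the left of the reaction `C1CC([C@@H:2]2[O:5][O:1][O:9][CH2:6]2)C1>>[O+:9]([O-:1])=[CH2:6].C1CC([CH:2]=[O:5])C1`. The step drawn here, read from left to right, is a cycloreversion of a primary ozonide to a carbonyl oxide and a carbonyl compound. The reactant is a saturated ring of five atoms, two carbons and three oxygens, in the sequence C2, O5, O1, O9, C6, with a direct carbon-carbon link between C6 and C2. It carries no formal charge. C2 is its one stereocentre, and the cyclobutyl group is a saturated four-membered carbocycle attached through a ring carbon that bears no label. C6 is an unsubstituted methylene end. O1 is the central oxygen of the chain, bonded to two oxygens, whereas O5 and O9 each join an oxygen to a carbon. In this step C6-C2 breaks and O1-O5 breaks. These two bonds share no atom, so the ring divides into two fragments: one holds C2, O5 and the cyclobutyl group, the other holds C6, O9 and O1. In the same step O5-C2 rises to a double bond and C6-O9 rises to a double bond; each of these joins two atoms already bonded in the reactant. The fragment with C2 is the aldehyde `[O:5]=[CH:2]C1CCC1`, in which C2 bears the hydrogen, the intact cyclobutyl group and a double bond to O5, and is a stereocentre no longer. The other fragment is the carbonyl oxide `[CH2:6]=[O+:9][O-:1]`, in which C6 bears two hydrogens and a double bond to O9, O9 carries a formal positive charge, and O1 is a terminal oxygen with a formal negative charge. Both barriers count from the reactant at its lowest located minimum, at B3LYP-D3(BJ)/def2-SVP, with geometries and harmonic frequencies of that level, as an ideal gas at 298.15 K and 1 atm; in this class one molecule passes through the saddle point. From electronic to Gibbs free energy a barrier adds three changes: zero-point energy, thermal enthalpy, and entropy times minus the temperature. 18.7 kcal/mol in electronic energy, 16.1 kcal/mol in free energy: a correction of -2.6 kcal/mol. One molecule keeps its translation and nearly all its rotation: the entropy term alone comes to -0.5 kcal/mol. Four in five of 32 counted reactions of the class show a correction from -2.5 kcal/mol to -1.6 kcal/mol, median -2.1 kcal/mol; here it lies under that range. What to try on a further reaction of the class: take off 2.1 kcal/mol, allow a margin of 0.5 kcal/mol; at least four cases in five stayed inside that. For this reaction the median correction gives 16.6 kcal/mol, the computed barrier 16.1 kcal/mol: a gap of 0.5 kcal/mol, inside the margin; the margin is the longer of that range's two sides from the median, so a reaction beyond the end nearer the median can still lie inside it.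

How often such an estimate holds was counted on some computed cases of the class; for further cases it may hold less often.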